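Student: How high is the barrier when the dimethylamide group shifts from one carbon to its neighbour in `CC([C-]=[NH2+])C(=O)N(C)C`, and what does the transition state look like?

A good way to answer is to set a blind forecast beside the calculation. The forecaster could see the drawn structures of both sides, the list of bonds that change, the level and the medium. It saw no energy, no distance and no bond order.

Here is the reaction with its labels: `CN(C)[C:1](=O)[CH:7](C)[C-:8]=[NH2+:9]>>CN(C)[C:1](=O)/[C:8]([NH2:9])=[CH:7]/C`. In the reactant the carbonyl carbon C1 is bonded to C7, which also bears a hydrogen and a methyl group. Next to C7 stands C8, drawn with a negative formal charge and doubly bonded to N9, which is drawn with a positive one. In the product C1 is bonded to C8. Between the two pictures C1-C8 forms and C1-C7 breaks. C8-C7 rises to a double bond, and C8-N9 drops to a single bond. The three atoms C1, C7 and C8 make up a ring of three at the transition state.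

The forecaster reasoned that C8 is in effect a singlet carbene with an amino group beside it. It reasoned that turning such a carbon into a closed-shell alkene would release much energy, so the transition state should be early. For the barrier, the forecaster argued that an acyl-type carbon would bridge the two carbons well and should shift with greater ease than an alkyl group. The forecaster thought that donation from the nitrogen would blunt the pull of C8 and so would raise the barrier. In the forecaster's view the amide carbonyl would be a poorer acceptor than that of a ketone. For the geometry, the forecaster expected the breaking bond to be only somewhat stretched, and it expected the forming bond to be still long. C1 was thought to stand closer to C7 than to C8.

Now to the saddle point itself. The calculation gives 1.88 Å for C1-C8 and 1.85 Å for C1-C7 at the transition state. To read the bonding there, note that bond orders are Wiberg bond orders in the IAO basis and charges are IAO charges, at B3LYP-D3(BJ)/def2-SVP on the data set's geometries. The calculation gives a bond order of 0.45 for C1-C8 at the transition state and a bond order of 0.53 for C1-C7. On how much each has changed: C1-C8 has made 48% of its change in bond order, and C1-C7 has made 44% of its change in bond order. On the pair as a whole: the two forming and breaking bonds have made 46% of their change in bond order on average. The two neighbouring bonds show a bond order of 1.30 for C8-C7 and a bond order of 1.40 for C8-N9.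

Next come the energies, and a word on conventions belongs here: the level is B3LYP-D3/TZVP in the gas phase and the energies are given in electronic energy, unless something else is named; a barrier is counted from the reactant as the data set optimised it on its own. The RGD1 data set reports no path followed from this saddle point at a DFT level; it assigned the saddle point to this reaction with a trained classifier; the energies, at B3LYP-D3/TZVP, are the set's own, and the bond orders and charges are ours, at B3LYP-D3(BJ)/def2-SVP on the set's geometries. For the forward direction the calculation gives a 32.3 kcal/mol barrier in electronic energy at B3LYP-D3/TZVP in the gas phase (above the reactant as the data set optimised it on its own). Between the two sides it gives a reaction energy in electronic energy at B3LYP-D3/TZVP in the gas phase (between the molecules of the two sides, each as the data set optimised it on its own) that comes to -33.9 kcal/mol. For the way back it gives a 66.2 kcal/mol reverse barrier in electronic energy at B3LYP-D3/TZVP in the gas phase (above the product as the data set optimised it on its own).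

That leaves the comparison, item by item. On the barrier: the blind forecast of 23.0 kcal/mol for the barrier in electronic energy at B3LYP-D3/TZVP in the gas phase (above the reactant as the data set optimised it on its own) lies 9.3 kcal/mol under the calculated value. On the position of the saddle point: the blind forecast that the transition state would be early does not hold: the saddle point is central. On the forming bond: the blind forecast of 2.12 Å for C1-C8 at the transition state is 0.24 Å longer than the calculated value. On the breaking bond: the forecast of 1.90 Å for C1-C7 is 0.05 Å longer than the calculated value and counts as a hit.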